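`[H]/N=[CH:5]\[CH:9]=O.C[CH2:4]C`

Which of H4-C5, C4-C9, C4-H4 and C9-C5 have to be made, and which broken? Read the answer off the reaction as drawn: `[H]/N=[CH:5]\[CH:9]=O.C[CH2:4]C>>C[CH:4](C)[CH:9]=O.N=[CH2:5]`. A carbon-carbon bond forms, a carbon-hydrogen bond forms, a carbon-carbon bond breaks and a carbon-hydrogen bond breaks: this step and the other members of its class, steps that start from two molecules, taken from a public data set and computed anew, share this pattern of bonds. The class takes in which changing bonds share an atom and leaves out all else in a structure; in size the members go up to 10 non-hydrogen atoms.

What are the two molecules? On one side you have `[H]/N=[CH:5]\[CH:9]=O`, in which C5 and C9 are two directly bonded carbons, each bearing one hydrogen. C5 is an imine carbon, with a double bond to a nitrogen that bears one hydrogen of its own, and C9 is an aldehyde carbon, with a double bond to oxygen. On the other side stands propane, `C[CH2:4]C`, whose central carbon C4 bears two methyl groups, H4 and one further hydrogen. What happens to H4? C4-H4 breaks and H4-C5 forms. And the carbon skeleton? C9-C5 breaks and C4-C9 forms. At the saddle point the reacting atoms C4, H4, C5 and C9 form a ring of four atoms. What is new in the products? In `C[CH:4](C)[CH:9]=O`, the aldehyde carbon C9 now bears C4, and C4 bears its two methyl groups, one hydrogen and C9. In `[CH2:5]=N`, C5 now bears two hydrogens, the former H4 among them.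

Both barriers count from the separated molecules, at B3LYP-D3(BJ)/def2-SVP in the gas phase, with geometries and harmonic frequencies of that level; in this class two molecules meet at the saddle point. At absolute zero the vibrations still hold energy, the zero-point energy; its change up to the saddle point corrects the electronic barrier. The electronic barrier of this step, 74.0 kcal/mol, becomes 72.2 kcal/mol with zero-point energy: the correction amounts to -1.8 kcal/mol. 85 steps counted for the class: a median correction of -1.5 kcal/mol, four in five between -2.5 kcal/mol and -0.6 kcal/mol; this step's correction lies inside that range. The rule to carry over: electronic barrier less 1.5 kcal/mol gives the barrier with zero-point energy, within 1.0 kcal/mol for at least four in five counted steps. 74.0 kcal/mol less 1.5 kcal/mol leaves 72.5 kcal/mol; computed: 72.2 kcal/mol; the gap, 0.3 kcal/mol, lies inside the margin.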